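The starting molecule `O=[S:3]1(=O)[CH2:5][CH:1]=[C:2](Cl)[CH2:8]1` is a five-membered ring that holds one sulfur and four carbons. S3 carries two oxygens. C5 and C8 are methylene groups, and both are bonded to S3. Next to C5 stands C1 with one hydrogen; next to C8 stands C2 with the chlorine. C1 and C2 share the double bond of the ring.

What has to change? C5-S3 breaks and C8-S3 breaks. C5-C1 rises to a double bond, C2-C8 rises to a double bond, and C1-C2 drops to a single bond. The products are sulfur dioxide, `O=S=O`, and the chlorinated diene `C=CC(=C)Cl`.

Would all of this happen in one event? The forecaster reasoned that the electrons would move in a single cyclic array. It concluded that one transition state should connect the two ends, with no intermediate and a path in one stage.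

Would the chlorine tell the two ends apart? The forecaster reasoned that departing sulfur would carry electron density with it and leave faint anionic character on the carbon ends, which is mistaken: losing electron density would leave them electron-poor. From that premise it argued that anionic character would be better tolerated at C8, which stands beside the inductively withdrawing chlorine. C8-S3 should then run ahead of C5-S3.

Where on the path should the summit stand, and what should it cost? The forecaster reasoned that both bonds would have to stretch before the pi system of the diene had properly developed, so the transition state should be central. It thought that the barrier would come from stretching two ordinary strong single bonds, and it assumed that partial pi bonding would compensate only in part.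

Now to the numbers, which need a convention: the level is B3LYP-D3(BJ)/def2-SVP in the gas phase and the energies are given in electronic energy, unless something else is named; a barrier is counted from the minimum at the reactant end of the path. For the bonds, the bond orders are of Wiberg's kind, in the IAO basis.

What do the two bonds to sulfur look like on the climb? At 25% of the stretch of the path in which the bonds change the electronic energy at B3LYP-D3(BJ)/def2-SVP in the gas phase is 13.8 kcal/mol above the minimum at the reactant end of the path, with C5-S3 at 2.14 Å (bond order 0.54), C8-S3 at 1.98 Å (0.62).

How high is the summit? Over the top of the path the calculation finds a 19.7 kcal/mol barrier in electronic energy above the minimum at the reactant end of the path at B3LYP-D3(BJ)/def2-SVP in the gas phase. Right beside it stands a 34.0 kcal/mol barrier in electronic energy above the minimum at the reactant end of the path at ωB97M-V/def2-TZVP//B3LYP-D3(BJ)/def2-SVP in the gas phase. On the height of the climb, the blind forecast of 35.0 kcal/mol for the barrier in electronic energy above the minimum at the reactant end of the path at B3LYP-D3(BJ)/def2-SVP in the gas phase came out 15.3 kcal/mol too high.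

Where on the path does that summit stand? The transition state lies at 49% of the stretch of the path in which the bonds change. The blind forecast that the transition state would be central holds: judged by how far the bond changes have come, the transition state is central.

Do the two bonds to sulfur change together or one after the other? C5-S3 reaches half of its change at 42% of the stretch of the path in which the bonds change, and C8-S3 reaches half of its change at 52% of that stretch. As for their sequence, the blind forecast that C8-S3 would change before C5-S3 along the path has the numbers leaning against it: they put C5-S3 ahead, though not by enough on every measure for a firm call.

Toward the product end, the same two distances are again what to look at. At 98% of the stretch of the path in which the bonds change the electronic energy at B3LYP-D3(BJ)/def2-SVP in the gas phase is 7.8 kcal/mol above the minimum at the reactant end of the path, with C5-S3 at 2.91 Å (bond order 0.04), C8-S3 at 2.74 Å (0.08).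

How does the path run as a whole? The blind forecast that the path would run in one stage holds: along the path the bonds change in one stage.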